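Notes to self on the azide plus alkyne ring closure. Start with what the drawings show. The azide is `C[Si](C)(C)[N:6]=[N+:9]=[N-:8]`: three nitrogens in a chain, with N6 bonded to silicon, N9 in the middle carrying the formal positive charge, and N8 at the free end carrying the formal negative charge. The silicon holds three methyl groups besides N6. The other partner is `[CH:5]#[CH:1]`, plain acetylene, where C5 and C1 each carry one hydrogen and nothing else. The product `C[Si](C)(C)[n:6]1[n:9][n:8][cH:1][cH:5]1` is a ring of five atoms, three nitrogens and two carbons, with the silyl group still on N6.

Bond bookkeeping from the drawings. N6-C5 forms and N8-C1 forms; these two close the ring. The carbon-carbon triple bond of acetylene ends up as a ring bond of the product, and the two nitrogen-nitrogen bonds of the chain become ring bonds as well. No bond is broken outright. The two ends of the azide are different as drawn: one end bears the silyl group, the other end bears nothing. The two carbons of acetylene are alike.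

Questions for the walk along the path. Do the two new bonds change together or one after the other? Where along the bond changes does the transition state lie? How high is the barrier? How do the two new contacts stand once the top is passed, and how do they stand close to the product end?

Conventions to fix now: the charges are IAO charges and the bond orders are of Wiberg's kind, in the IAO basis. For the energies, unless something else is named, an energy here is an electronic energy at B3LYP-D3(BJ)/def2-SVP in the gas phase, and a barrier is counted from the complex of the two partners.

The sequence question goes at the front of the walk, and here along the path N6-C5 and N8-C1 change together. As for the location of the top, the transition state comes at 32% of the stretch of the path in which the bonds change. The reacting atoms make a ring of five atoms there. The height of that top comes out as a barrier in electronic energy above the complex of the two partners at B3LYP-D3(BJ)/def2-SVP in the gas phase that comes to 19.9 kcal/mol. A single-point energy on the same geometries yields a barrier in electronic energy above the complex of the two partners at ωB97M-V/def2-TZVP//B3LYP-D3(BJ)/def2-SVP in the gas phase that comes to 23.9 kcal/mol.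

Now past the top. What to look at in the molecule is the pair of nitrogen-carbon contacts side by side, silyl end against free end, both length and bond order, along with the energy relative to the complex. In the calculation, at 49% of the stretch of the path in which the bonds change the electronic energy at B3LYP-D3(BJ)/def2-SVP in the gas phase is 14.4 kcal/mol above the complex of the two partners, with N6-C5 at 1.98 Å (bond order 0.56), N8-C1 at 1.96 Å (0.59).

Next thing to check is the product end of the stretch. Same two contacts, same two columns in my head: distance and bond order for the silyl-bearing end and for the free end, plus where the energy stands against the complex. Close to the finish, at 95% of that stretch the energy is -51.4 kcal/mol, with N6-C5 at 1.49 Å (bond order 1.16), N8-C1 at 1.46 Å (1.23).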